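Which way round does this bromine-bearing diene add to the chlorinated aldehyde, and how high is the barrier on each path?

Start with what is drawn. The diene `Br[C:3]([CH:9]=[CH2:4])=[CH2:7]` carries its bromine on C3. That carbon is doubly bonded to the methylene end C7 and singly bonded to C9, and C9 is doubly bonded to the other methylene end C4. The aldehyde `Clc1ccccc1[CH:5]=[O:8]` has C5 doubly bonded to O8. C5 also carries a hydrogen and an aryl ring, with chlorine on the ring carbon next to the one bearing C5.

The two ends of the diene can meet the two ends of the aldehyde group in two ways. In the para paths, C4-C5 and C7-O8 form, as in `Br[C:3]([CH:9]=[CH2:4])=[CH2:7].Clc1ccccc1[CH:5]=[O:8]>>Clc1ccccc1[C@@H:5]1[CH2:4][CH:9]=[C:3](Br)[CH2:7][O:8]1`. In the meta paths, C7-C5 and C4-O8 form, as in `Br[C:3]([CH:9]=[CH2:4])=[CH2:7].Clc1ccccc1[CH:5]=[O:8]>>Clc1ccccc1[C@H:5]1[CH2:7][C:3](Br)=[CH:9][CH2:4][O:8]1`. Each of these bond patterns goes by two names, endo and exo, and that makes four paths. The para products are drawn `Clc1ccccc1[C@H:5]1[CH2:4][CH:9]=[C:3](Br)[CH2:7][O:8]1` for endo and `Clc1ccccc1[C@@H:5]1[CH2:4][CH:9]=[C:3](Br)[CH2:7][O:8]1` for exo. The meta products are drawn `Clc1ccccc1[C@H:5]1[CH2:7][C:3](Br)=[CH:9][CH2:4][O:8]1` for endo and `Clc1ccccc1[C@@H:5]1[CH2:7][C:3](Br)=[CH:9][CH2:4][O:8]1` for exo. For para and meta alike, the endo and exo products are drawn as mirror images, but the hand drawn is arbitrary, since each path gives both enantiomers. Each product has a ring of six atoms that contains O8. On every path C3-C9 rises to a double bond, while C3-C7, C4-C9 and C5-O8 each drop to a single bond.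

The forecaster reasoned that C5 would be the electrophilic site and that positive character would build up across the allylic remainder of the diene. The forecaster argued that a meta path would put the bromine on a terminus of that allylic fragment, where its lone pairs could stabilize the charge. A para path would put the bromine on the central atom of the fragment, where the lone pairs should help little. The forecaster thought that the aryl ring of an endo path would gain attractive contacts and that endo should lie slightly below exo within each regiochemistry. The forecaster judged that the barriers would rise from endo meta through exo meta and endo para to exo para.

Unless something else is named, an energy here is an electronic energy at ωB97M-V/def2-TZVP on geometries from B3LYP-D3(BJ)/def2-SVP in the gas phase and a barrier is counted from the separated molecules. The blind forecast that the barriers would rise in the order the endo meta path, the exo meta path, the endo para path and the exo para path holds as far as the calculation tells them apart: in rising order of the barrier in electronic energy above the separated molecules at ωB97M-V/def2-TZVP//B3LYP-D3(BJ)/def2-SVP in the gas phase: the endo meta path, 21.3 kcal/mol; the endo para path, 23.9 kcal/mol, and the exo meta path, 24.3 kcal/mol, about the same; the exo para path, 26.2 kcal/mol.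

Now look at the transition states, where the reacting atoms form a ring of six atoms on each path. The bond orders are of Wiberg's kind, in the IAO basis, at B3LYP-D3(BJ)/def2-SVP. Take the meta bond pattern to begin with: the calculation places 2.08 Å for C7-C5 and 1.95 Å for C4-O8 at the transition state of the endo meta path. Here C7-C5 has made 46% of its change in bond order, and C4-O8 has made 43% of its change in bond order. Its exo counterpart shows 2.12 Å for C7-C5 and 1.95 Å for C4-O8 at the transition state of the exo meta path. In that structure C7-C5 has made 45% of its change in bond order, and C4-O8 has made 42% of its change in bond order.

For the para bond pattern, the optimised geometry has 2.10 Å for C4-C5 and 1.94 Å for C7-O8 at the transition state of the endo para path. Here C4-C5 has made 44% of its change in bond order, and C7-O8 has made 44% of its change in bond order. At the transition state of the endo para path, C4-C5 and C7-O8 are about equally far along. Its exo counterpart shows 2.15 Å for C4-C5 and 1.92 Å for C7-O8 at the transition state of the exo para path. There C4-C5 has made 42% of its change in bond order, and C7-O8 has made 44% of its change in bond order. At the transition state of the exo para path, C7-O8 and C4-C5 are about equally far along. Across the set, the transition state is central in all four paths.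

Now set the paths side by side. Between the two endo structures, the endo meta path is favoured over the endo para path, of the paths computed. In numbers, the barrier in electronic energy above the separated molecules at ωB97M-V/def2-TZVP//B3LYP-D3(BJ)/def2-SVP in the gas phase of the endo meta path lies 2.6 kcal/mol below that of the endo para path. The exo structures can be held against the same reference: the barrier in electronic energy above the separated molecules at ωB97M-V/def2-TZVP//B3LYP-D3(BJ)/def2-SVP in the gas phase of the exo meta path lies 3.0 kcal/mol above that of the endo meta path. Likewise, the barrier in electronic energy above the separated molecules at ωB97M-V/def2-TZVP//B3LYP-D3(BJ)/def2-SVP in the gas phase of the exo para path lies 4.9 kcal/mol above that of the endo meta path. The four barriers span a range of 4.9 kcal/mol between the lowest and the highest value of the barrier in electronic energy above the separated molecules at ωB97M-V/def2-TZVP//B3LYP-D3(BJ)/def2-SVP in the gas phase in the series.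

The geometry's own functional can be read beside these. It gives a 15.7 kcal/mol barrier in electronic energy above the separated molecules at B3LYP-D3(BJ)/def2-SVP in the gas phase on the endo meta path and an 18.6 kcal/mol barrier in electronic energy above the separated molecules at B3LYP-D3(BJ)/def2-SVP in the gas phase on the exo meta path. With them stand an 18.2 kcal/mol barrier in electronic energy above the separated molecules at B3LYP-D3(BJ)/def2-SVP in the gas phase on the endo para path and a 20.6 kcal/mol barrier in electronic energy above the separated molecules at B3LYP-D3(BJ)/def2-SVP in the gas phase on the exo para path.

That leaves the products of the four paths. In rising order of the reaction energy in electronic energy between the separate, relaxed molecules of the two sides at ωB97M-V/def2-TZVP//B3LYP-D3(BJ)/def2-SVP in the gas phase: the endo meta path, -27.9 kcal/mol, and the exo meta path, -27.9 kcal/mol, and the endo para path, -27.6 kcal/mol, and the exo para path, -27.6 kcal/mol, about the same.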